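What can be read off the drawing alone? The reactant `N[C:1]1=[C:6](N)C[C:5](=O)[O:8]1` is a five-membered ring. C1 and C6 share a double bond, and each of them carries an amino group. C1 is also bonded to the ring oxygen O8, which leads on to the carbonyl carbon C5. A methylene group joins C5 and C6 on the other side. The product `N[C:1](=[O:8])[C:6]1(N)C[C:5]1=O` is a three-membered ring ketone made of C5, C6 and that methylene carbon, with an amino group and a primary amide group on C6.

Which bonds have to change? C5-C6 forms and C5-O8 breaks. C1-O8 rises to a double bond, while C1-C6 drops to a single bond. The reacting atoms C1, C6, C5 and O8 make up a ring of four at the transition state.

What would one say with the structures alone? The forecaster reasoned that C6 attacks the carbonyl carbon C5 as a nucleophile, pushed by the two amino groups, and that O8 leaves. It reasoned that attack on an acyl carbon normally runs ahead of the departure of the leaving group, so the new carbon-carbon bond should change before the carbon-oxygen bond. The forecaster thought that a closure to a three-membered ring leaves no room for a tetrahedral intermediate, so the path should run in one stage. The forecaster judged the step to be uphill, since what it mistook for a conjugated lactone (in fact a β,γ-unsaturated enol lactone) is traded for a small-ring ketone, and it expected a late transition state on that ground. For the same reasons the barrier was expected to be high.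

Two conventions have to be known to read what comes next: barriers are counted from the minimum at the reactant end of the path; unless something else is named they are given in electronic energy, in the gas phase, at B3LYP-D3(BJ)/def2-SVP, and bond orders are Wiberg bond orders in the IAO basis.

Where do the two ends of the coming bond stand at the start, and is the lactone bond still whole? In the calculation, at 1% of the stretch of the path in which the bonds change the electronic energy at B3LYP-D3(BJ)/def2-SVP in the gas phase is 13.6 kcal/mol above the minimum at the reactant end of the path, with C5-C6 at 2.27 Å (bond order 0.02), C5-O8 at 1.42 Å (0.90).

What to look at next is the far end of the stretch, with the same two bonds. There, at 98% of that stretch the energy is 28.9 kcal/mol, with C5-C6 at 1.59 Å (bond order 0.79), C5-O8 at 2.45 Å (0.04).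

Is there any halt between these two points? The blind forecast that the path would run in one stage holds: the path has a single stage.

Which of the two bonds moves first? On the sequence, the forecast that C5-C6 would change before C5-O8 along the path does not hold: along the path C5-C6 lags behind C5-O8.

Where on this stretch does the top lie? The optimised saddle point answers that: the transition state comes at 71% of the stretch of the path in which the bonds change. As to its character, the blind forecast that the transition state would be late holds: judged by how far the bond changes have come, the transition state is late.

How high is the top? The path itself has a 40.3 kcal/mol barrier in electronic energy above the minimum at the reactant end of the path at B3LYP-D3(BJ)/def2-SVP in the gas phase. A single-point energy on the same geometries yields a 42.7 kcal/mol barrier in electronic energy above the minimum at the reactant end of the path at ωB97M-V/def2-TZVP//B3LYP-D3(BJ)/def2-SVP in the gas phase. For the height, finally, the blind forecast of 50.0 kcal/mol for the barrier in electronic energy above the minimum at the reactant end of the path at B3LYP-D3(BJ)/def2-SVP in the gas phase came out 9.7 kcal/mol too high.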